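`CC(C)[C:8]1=[C:5](Cl)[C:7](=[O:10])[C:2](=[O:9])[O:6]1`

What does exchanging the isopropyl group on C8 for a 4-acetylphenyl group do to the barrier for loss of carbon monoxide from this chlorinated ring?

Both reactants, `CC(C)C1=C(Cl)C(=O)C(=O)O1` and `CC(=O)c1ccc(C2=C(Cl)C(=O)C(=O)O2)cc1`, are five-membered rings with one ring oxygen and two neighbouring carbonyl groups. In the labelled isopropyl member, `CC(C)[C:8]1=[C:5](Cl)[C:7](=[O:10])[C:2](=[O:9])[O:6]1`, the ring runs C8, C5, C7, C2, O6 and back to C8. C8 carries the varied group, C5 carries the chlorine, and a double bond joins the two. The varied group thus sits directly on a reacting atom: C8 keeps all its neighbours, but C5-C8 drops to a single bond and O6-C8 rises to a double bond. Two bonds break, O6-C2 and C2-C7, and C2 leaves with O9 as carbon monoxide. C7-C5 rises to a double bond, and C5, C7 and O10 end up as a ketene unit.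

The forecaster reasoned that neither group would take part in the bond breaking. It argued that the difference should come from how each group accommodates the electronic reorganization at C8. The forecaster expected the aryl ring to conjugate with the forming carbonyl and the developing ketene system. The forecaster thought the acetyl group would weaken the donor character of the ring. The isopropyl group was thought to offer only weak donation and no extended delocalization. The forecaster expected the 4-acetylphenyl member to have the lower barrier, and it expected the acetyl group to trim the gap between the members.

Barriers are counted from the reactant at its lowest located minimum; unless something else is named they are given in electronic energy, in the gas phase, at ωB97M-V/def2-TZVP//B3LYP-D3(BJ)/def2-SVP. On the direction of the effect, the blind forecast that the 4-acetylphenyl member would have the lower barrier does not hold: the barrier in electronic energy above the reactant at its lowest located minimum at ωB97M-V/def2-TZVP//B3LYP-D3(BJ)/def2-SVP in the gas phase for the 4-acetylphenyl member, 32.6 kcal/mol, is higher than that for the isopropyl member, 31.0 kcal/mol. The blind forecast of 1.5 kcal/mol for the gap by which the 4-acetylphenyl member would lie below the other, both barriers taken in electronic energy above the reactant at its lowest located minimum at ωB97M-V/def2-TZVP//B3LYP-D3(BJ)/def2-SVP in the gas phase, came out 3.1 kcal/mol too large. From one member to the other, the barrier in electronic energy above the reactant at its lowest located minimum at ωB97M-V/def2-TZVP//B3LYP-D3(BJ)/def2-SVP in the gas phase of the isopropyl member lies 1.6 kcal/mol below that of the 4-acetylphenyl member.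

Next come the transition states. The varied group stands on C8, and O6 is a ring neighbour of C8. The bonds to ask about are O6-C2, at that oxygen, and then C2-C7, the other breaking bond at C2. The bond orders are of Wiberg's kind, in the IAO basis, at B3LYP-D3(BJ)/def2-SVP. For these two bonds, the two members are about the same in the O6-C2 distance, the C2-C7 distance, the share of its change in bond order that O6-C2 has made and the share of its change in bond order that C2-C7 has made, all at the transition state. At the transition state of the 4-acetylphenyl member, C2-C7 is less advanced than O6-C2. Along the reaction path, the transition state is late in both members.

The step ends at `CC(C)C(=O)C(Cl)=C=O` for the isopropyl member and at `CC(=O)c1ccc(C(=O)C(Cl)=C=O)cc1` for the 4-acetylphenyl member, each beside carbon monoxide. The reaction energy in electronic energy between the separate, relaxed molecules of the two sides at ωB97M-V/def2-TZVP//B3LYP-D3(BJ)/def2-SVP in the gas phase for the isopropyl member, 19.0 kcal/mol, is lower than that for the 4-acetylphenyl member, 20.1 kcal/mol. For the two barriers at the level of the geometries, the barrier in electronic energy above the reactant at its lowest located minimum at B3LYP-D3(BJ)/def2-SVP in the gas phase for the 4-acetylphenyl member, 35.0 kcal/mol, is higher than that for the isopropyl member, 30.7 kcal/mol.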